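What has to be made and broken in `CO[C:2]([CH:9]=[CH2:3])=[CH2:7].C[C:5](C(=O)C(F)(F)F)=[CH2:4]>>CO[C:2]1=[CH:9][CH2:3][CH2:4][C@@:5](C)(C(=O)C(F)(F)F)[CH2:7]1`? Read the labels with me. Two bonds form, C3-C4 and C7-C5, and each joins one molecule to the other. Nothing breaks outright, yet look at what the double bonds must do. C4-C5 drops to a single bond. C2-C7 drops to a single bond as well, and so does C3-C9. C9-C2 rises to a double bond. Count around the product and you find that C2, C9, C3, C4, C5 and C7 make up a six-membered ring. The methoxy group is on C2, and C5 carries the methyl group and the trifluoroacetyl group.

As drawn, from left to right, this step is a Diels-Alder reaction.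

Where does the geometry come from? The saddle point and the minima on both sides were optimised at B3LYP-D3(BJ)/def2-SVP. At that saddle point the reacting atoms form a ring of six atoms, and the transition state is exo, with the trifluoroacetyl carbonyl group s-cis to the C4-C5 double bond. Every other level you meet today is a single point on those same structures. So you have three questions in front of you. How high is the barrier at the geometry's own level? What does each other level give? How far does each one stand from the geometry's own value?

Energies are given in electronic energy at B3LYP-D3(BJ)/def2-SVP in the gas phase and a barrier is counted from the separated molecules, unless something else is named. On the optimised structures, the calculation finds a 9.6 kcal/mol barrier at B3LYP-D3(BJ)/def2-SVP in the gas phase, in electronic energy, above the separated molecules.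

Now swap the basis set alone, and you have an 8.7 kcal/mol barrier at B3LYP-D3(BJ)/6-31G(d)//B3LYP-D3(BJ)/def2-SVP in the gas phase, in electronic energy, above the separated molecules. Put another functional on that basis set, and the step shows a 12.9 kcal/mol barrier at M06-2X/6-31G(d)//B3LYP-D3(BJ)/def2-SVP in the gas phase, in electronic energy, above the separated molecules. Back on the basis set of the geometry's level, a third functional brings a 7.7 kcal/mol barrier at PBE0-D3(BJ)/def2-SVP//B3LYP-D3(BJ)/def2-SVP in the gas phase, in electronic energy, above the separated molecules. What remains? One functional, on two basis sets. On the basis set of the geometry's level it gives a 13.6 kcal/mol barrier at ωB97X-D/def2-SVP//B3LYP-D3(BJ)/def2-SVP in the gas phase, in electronic energy, above the separated molecules. On the other you get a 15.8 kcal/mol barrier at ωB97X-D/6-311+G(d,p)//B3LYP-D3(BJ)/def2-SVP in the gas phase, in electronic energy, above the separated molecules.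

And the far side of the path? Take the levels in the same order. The geometry's own level gives a reaction energy of -44.0 kcal/mol at B3LYP-D3(BJ)/def2-SVP in the gas phase, in electronic energy, between the separate, relaxed molecules of the two sides. With the basis set swapped, you read a reaction energy of -44.0 kcal/mol at B3LYP-D3(BJ)/6-31G(d)//B3LYP-D3(BJ)/def2-SVP in the gas phase, in electronic energy, between the separate, relaxed molecules of the two sides. Next comes a reaction energy of -49.9 kcal/mol at M06-2X/6-31G(d)//B3LYP-D3(BJ)/def2-SVP in the gas phase, in electronic energy, between the separate, relaxed molecules of the two sides, and after it a reaction energy of -54.2 kcal/mol at PBE0-D3(BJ)/def2-SVP//B3LYP-D3(BJ)/def2-SVP in the gas phase, in electronic energy, between the separate, relaxed molecules of the two sides. The remaining functional yields a reaction energy of -52.1 kcal/mol at ωB97X-D/def2-SVP//B3LYP-D3(BJ)/def2-SVP in the gas phase, in electronic energy, between the separate, relaxed molecules of the two sides and then a reaction energy of -46.1 kcal/mol at ωB97X-D/6-311+G(d,p)//B3LYP-D3(BJ)/def2-SVP in the gas phase, in electronic energy, between the separate, relaxed molecules of the two sides.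

How far does each barrier stand from the geometry's own value? Begin with the swapped basis set: from B3LYP-D3(BJ)/def2-SVP to B3LYP-D3(BJ)/6-31G(d)//B3LYP-D3(BJ)/def2-SVP the barrier, counted from the separated molecules, moves by 0.9 kcal/mol: the two values count as about the same; both barriers are in electronic energy in the gas phase. With the second functional, from B3LYP-D3(BJ)/def2-SVP to M06-2X/6-31G(d)//B3LYP-D3(BJ)/def2-SVP the barrier, counted from the separated molecules, rises by 3.3 kcal/mol; both barriers are in electronic energy in the gas phase. With the third, from B3LYP-D3(BJ)/def2-SVP to PBE0-D3(BJ)/def2-SVP//B3LYP-D3(BJ)/def2-SVP the barrier, counted from the separated molecules, falls by 1.9 kcal/mol; both barriers are in electronic energy in the gas phase. For the remaining functional on the shared basis set, from B3LYP-D3(BJ)/def2-SVP to ωB97X-D/def2-SVP//B3LYP-D3(BJ)/def2-SVP the barrier, counted from the separated molecules, rises by 4.0 kcal/mol; both barriers are in electronic energy in the gas phase. And on its other basis set, from B3LYP-D3(BJ)/def2-SVP to ωB97X-D/6-311+G(d,p)//B3LYP-D3(BJ)/def2-SVP the barrier, counted from the separated molecules, rises by 6.2 kcal/mol; both barriers are in electronic energy in the gas phase.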